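`CC[CH:3]=[C:8]=O.ClC=[C:7]=[O:2]`

An ethyl group and a hydrogen sit on C3 in the reaction `CC[CH:3]=[C:8]=O.ClC=[C:7]=[O:2]>>CC[C@H:3]1[C:8](=O)[O:2]/[C:7]1=C\Cl`, and a chlorine and a hydrogen sit on the carbon next to C7.

The step drawn here, read from left to right, is a [2+2] cycloaddition of two ketenes to a 4-alkylidene beta-lactone (the diketene type).

What is each molecule? The molecule `CC[CH:3]=[C:8]=O` is a ketene with its ethyl group on the end carbon: C3 is double-bonded to C8, and C8 is double-bonded to an oxygen that carries no label. The molecule `[O:2]=[C:7]=CCl` is also a ketene. Its central carbon, C7, is double-bonded to O2 on one side and to the chlorine-bearing carbon on the other.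

Which atoms of each molecule react? In the ethyl-bearing ketene they are C3 and C8, the two carbons of its carbon-carbon double bond. In the chlorine-bearing ketene they are C7 and O2, the two atoms of its carbon-oxygen double bond.

Which bonds change? Two bonds form. The new bond C3-C7 joins the ethyl-bearing carbon to the central carbon of the chlorine-bearing ketene. The new bond C8-O2 joins the central carbon of the ethyl-bearing ketene to the oxygen of its partner. C3-C8 drops to a single bond, and C7-O2 drops to a single bond.

What is new in the product? The molecule `CC[C@H:3]1[C:8](=O)[O:2]/[C:7]1=C\Cl` holds a four-membered ring that runs C3, C7, O2, C8. C3 bears the ethyl group and its hydrogen, C8 bears a carbonyl oxygen outside the ring, and C7 bears a double bond to the chlorine-bearing carbon outside the ring.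

In this class two molecules meet at the saddle point; level, geometries and harmonic frequencies: B3LYP-D3(BJ)/def2-SVP, gas phase; both barriers count from the separated molecules.

The energy that vibrations keep at absolute zero, the zero-point energy, differs between starting point and saddle point: that difference is added.

In electronic energy 10.6 kcal/mol, with zero-point energy 12.4 kcal/mol: this reaction's correction comes to +1.8 kcal/mol.

Over 272 counted reactions of the class: a median of +1.3 kcal/mol, +0.8 kcal/mol to +1.9 kcal/mol for four in five.

For a further reaction of the class: its electronic barrier plus 1.3 kcal/mol, margin 0.6 kcal/mol: enough in at least four of five counted reactions.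

10.6 kcal/mol plus 1.3 kcal/mol makes 11.9 kcal/mol; computed: 12.4 kcal/mol; the gap, 0.5 kcal/mol, lies inside the margin.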